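For the step `COC(=O)C[C:9]#[N+:3][S-:2].c1cc([CH:8]=[CH2:6])co1>>COC(=O)C[C:9]1=[N:3][S:2][C@H:8](c2ccoc2)[CH2:6]1`, how high is the barrier, how long are the two forming bonds at the transition state, and where on the path does that saddle point lie?

The forecaster judged the nitrile sulfide to be a reactive, high-energy dipole. It reasoned that addition to a terminal alkene would be strongly exothermic. The transition state should therefore sit early on the path, with both forming bonds still long. The forecaster assumed that carbon-carbon bonding at C9-C6 would run ahead, so that distance should be the shorter of the two. The sulfur-carbon contact at S2-C8 was expected to trail and to be intrinsically longer because of the size of sulfur. The forecaster reasoned that the entropic cost of bringing two molecules together would come on top of the electronic barrier.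

The step drawn here, read from left to right, is a 1,3-dipolar cycloaddition of a nitrile sulfide to an alkene.

Partner A is `COC(=O)C[C:9]#[N+:3][S-:2]`, which bears S2, N3 and C9, and partner B is `[CH2:6]=[CH:8]c1ccoc1`, which bears C6 and C8.

In partner A, C9 is triply bonded to N3, and N3 carries S2. N3 bears a formal plus charge and S2 a formal minus charge. C9 also bears a methylene group that leads on to the methyl ester. In partner B, C8 and C6 make up the vinyl group: C6 is the terminal methylene, and C8 is attached to the furan ring. C9 and S2 are the two ends of a three-atom chain, so each end of the vinyl group finds a partner: C9 meets C6, and S2 meets C8. The new bonds C9-C6 and S2-C8 form in this step, while N3 stays between the two ends. As drawn, C6-C8 drops to a single bond, and C9-N3 is triple on the left of the arrow and double on the right. The product carries a five-membered ring of three carbons, one nitrogen and one sulfur. The ester group and the furan ring take no part in the bonds that change.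

The place to begin is the saddle point itself, which the calculation characterises by a single imaginary frequency of 343i cm-1. At the carbon-carbon contact the optimised structure has C9-C6 measuring 2.17 Å at the transition state. The forecast of 2.20 Å for C9-C6 was 0.03 Å too long, which counts as a hit. The path then runs on to C9-C6 measuring 1.52 Å at the product end of the path.

On the sulfur side the same structure shows S2-C8 measuring 3.03 Å at the transition state. The forecast of 2.60 Å for S2-C8 was 0.43 Å too short. The path ends at S2-C8 measuring 1.89 Å at the product end of the path.

For the state of the bonds, the charges are IAO charges and the bond orders are of Wiberg's kind, in the IAO basis, at B3LYP-D3(BJ)/def2-SVP. The two forming bonds stand at a C9-C6 bond order of 0.31 at the transition state and an S2-C8 bond order of 0.18. Beside these come a C9-N3 bond order of 2.16 and a C6-C8 bond order of 1.59. C9-C6 has covered 32% of the way to its product bond order, and S2-C8 has covered 20% of the way to its product bond order. On average the two forming bonds stand at 26% of their change in bond order. The blind forecast that the transition state would be early holds: the saddle point is early.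

What of the sequence of events? The path has a single stage, and along the path S2-C8 lags behind C9-C6. The saddle point has a synchronicity of 0.77 at the transition state. C9-C6 makes up 90% of the stretching of the two forming bonds in the imaginary mode, and S2-C8 makes up 10% of the stretching of the two forming bonds in the imaginary mode.

Then the flow of charge between the two molecules. Partner A has taken up 0.05 e of charge at the transition state, and partner B has given up 0.05 e of charge at the transition state. The frontier orbitals of the two partners are separated by a gap of 5.3 eV from the HOMO of partner A to the LUMO of partner B at B3LYP-D3(BJ)/def2-SVP and a gap of 5.5 eV from the HOMO of partner B to the LUMO of partner A at B3LYP-D3(BJ)/def2-SVP.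

Now the energies. What follows is free energy (harmonic, 1 M) at ωB97M-V/def2-TZVP on geometries from B3LYP-D3(BJ)/def2-SVP in the gas phase wherever nothing else is named, with each barrier counted from the separated molecules. Reaching the shape of the saddle point has its price for each molecule: the electronic distortion energy of partner B at B3LYP-D3(BJ)/def2-SVP in the gas phase, 3.7 kcal/mol, is smaller than that of partner A, 14.8 kcal/mol. Against that stands an electronic interaction energy of -18.0 kcal/mol between the two distorted partners at the transition state at B3LYP-D3(BJ)/def2-SVP in the gas phase. The step as a whole has a reaction energy in free energy (harmonic, 1 M) between the separate, relaxed molecules of the two sides at ωB97M-V/def2-TZVP//B3LYP-D3(BJ)/def2-SVP in the gas phase that comes to -37.5 kcal/mol.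

The climb to the saddle point comes out as a barrier of 20.7 kcal/mol in free energy (harmonic, 1 M) above the separated molecules at ωB97M-V/def2-TZVP//B3LYP-D3(BJ)/def2-SVP in the gas phase. The blind forecast of 23.0 kcal/mol for the barrier in free energy (harmonic, 1 M) above the separated molecules at ωB97M-V/def2-TZVP//B3LYP-D3(BJ)/def2-SVP in the gas phase was 2.3 kcal/mol too high.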